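The question is this: for the step `FC(F)[CH2:7][OH:1].Fc1ccccc1C[CH:6]=[O:3]>>FC(F)[CH:7]=[O:1].Fc1ccccc1C[CH2:6][OH:3]`, how high is the barrier at the level where the geometry was found, and how far does that number differ at the other levels on the same structures?

Four bonds to hydrogen change: H7-C6 and H1-O3 form, while H7-C7 and O1-H1 break. In the alcohol `[OH:1][CH2:7]C(F)F`, H1 sits on O1 and H7 sits on C7, the carbon that carries O1 and the difluoromethyl group. In the partner `[O:3]=[CH:6]Cc1ccccc1F`, C6 carries O3 by a double bond, and a methylene group joins C6 to a six-membered carbon ring with a fluorine on it. H7 travels from C7 to C6, and H1 travels from O1 to O3. C7-O1 rises to a double bond and C6-O3 drops to a single bond. The two molecules that leave are `O=CC(F)F` and `OCCc1ccccc1F`.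

The step drawn here, read from left to right, is an uncatalysed transfer of two hydrogens from an alcohol to a carbonyl group.

Three things are open. How high is the barrier for this exchange? What reaction energy lies between the two sides? How far does each number differ from one level to another?

The saddle point and the minima on both sides were optimised at B3LYP-D3(BJ)/def2-SVP, and every other level here is a single point on those geometries. Throughout, the level is B3LYP-D3(BJ)/def2-SVP in the gas phase, the energies are given in electronic energy and a barrier is counted from the separated molecules, unless something else is named. For the saddle point, the calculation gives a barrier of 20.8 kcal/mol in electronic energy above the separated molecules at B3LYP-D3(BJ)/def2-SVP in the gas phase. The step carries an 8.0 kcal/mol reaction energy in electronic energy between the separate, relaxed molecules of the two sides at B3LYP-D3(BJ)/def2-SVP in the gas phase.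

The basis set is the part of the name to change next, with the name of the functional kept. What does the saddle point come to there? Single points on those geometries yield a barrier of 23.1 kcal/mol in electronic energy above the separated molecules at B3LYP-D3(BJ)/6-31G(d)//B3LYP-D3(BJ)/def2-SVP in the gas phase, beside a 7.2 kcal/mol reaction energy in electronic energy between the separate, relaxed molecules of the two sides at B3LYP-D3(BJ)/6-31G(d)//B3LYP-D3(BJ)/def2-SVP in the gas phase. From B3LYP-D3(BJ)/def2-SVP to B3LYP-D3(BJ)/6-31G(d)//B3LYP-D3(BJ)/def2-SVP the barrier, counted from the separated molecules, rises by 2.3 kcal/mol; both barriers are in electronic energy in the gas phase.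

The same basis set also appears with the dispersion term gone from the name of the level. What stands there? Single points on the same geometries come out as a barrier of 28.6 kcal/mol in electronic energy above the separated molecules at B3LYP/6-31G(d)//B3LYP-D3(BJ)/def2-SVP in the gas phase, beside a 7.5 kcal/mol reaction energy in electronic energy between the separate, relaxed molecules of the two sides at B3LYP/6-31G(d)//B3LYP-D3(BJ)/def2-SVP in the gas phase. From B3LYP-D3(BJ)/def2-SVP to B3LYP/6-31G(d)//B3LYP-D3(BJ)/def2-SVP the barrier, counted from the separated molecules, rises by 7.8 kcal/mol; both barriers are in electronic energy in the gas phase.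

Two levels then change both parts of the name at once, each with a new functional and a new basis set. One of them yields a barrier of 24.3 kcal/mol in electronic energy above the separated molecules at PBE0-D3(BJ)/def2-TZVP//B3LYP-D3(BJ)/def2-SVP in the gas phase, beside an 8.4 kcal/mol reaction energy in electronic energy between the separate, relaxed molecules of the two sides at PBE0-D3(BJ)/def2-TZVP//B3LYP-D3(BJ)/def2-SVP in the gas phase. From B3LYP-D3(BJ)/def2-SVP to PBE0-D3(BJ)/def2-TZVP//B3LYP-D3(BJ)/def2-SVP the barrier, counted from the separated molecules, rises by 3.5 kcal/mol; both barriers are in electronic energy in the gas phase. The other yields a barrier of 30.0 kcal/mol in electronic energy above the separated molecules at M06-2X/def2-TZVP//B3LYP-D3(BJ)/def2-SVP in the gas phase, beside an 8.6 kcal/mol reaction energy in electronic energy between the separate, relaxed molecules of the two sides at M06-2X/def2-TZVP//B3LYP-D3(BJ)/def2-SVP in the gas phase. From B3LYP-D3(BJ)/def2-SVP to M06-2X/def2-TZVP//B3LYP-D3(BJ)/def2-SVP the barrier, counted from the separated molecules, rises by 9.2 kcal/mol; both barriers are in electronic energy in the gas phase.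

One level remains, and it goes back to the basis set of the geometry under another functional. What does the same saddle point give there? The answer is a barrier of 24.9 kcal/mol in electronic energy above the separated molecules at ωB97X-D/def2-SVP//B3LYP-D3(BJ)/def2-SVP in the gas phase, beside an 8.2 kcal/mol reaction energy in electronic energy between the separate, relaxed molecules of the two sides at ωB97X-D/def2-SVP//B3LYP-D3(BJ)/def2-SVP in the gas phase. From B3LYP-D3(BJ)/def2-SVP to ωB97X-D/def2-SVP//B3LYP-D3(BJ)/def2-SVP the barrier, counted from the separated molecules, rises by 4.1 kcal/mol; both barriers are in electronic energy in the gas phase.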